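At the reactant end of the path every bond stands as drawn on the left of this scheme: `[CH:6]#[N+:4][CH2-:7].CN1C(=O)[CH:2]=[CH:5]C1=O>>CN1C(=O)[C@H:2]2[CH:6]=[N:4][CH2:7][C@H:5]2C1=O`. The step drawn here, read from left to right, is a 1,3-dipolar cycloaddition of a nitrile ylide to an alkene. One partner is a chain of three heavy atoms. C6 carries one hydrogen and is triply bonded to N4, N4 bears the formal positive charge, and C7, a methylene end, bears the formal negative charge. The other partner is a five-membered ring in which a methylated nitrogen is flanked by two carbonyl groups. C2 and C5, each with one hydrogen, are joined by the double bond of that ring. The methylated nitrogen and the two carbonyl groups are drawn alike on both sides of the scheme.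

Two bonds form, C6-C2 and C7-C5, so each end of the chain is joined to one carbon of the ring double bond, and C2-C5 drops to a single bond. The product is a fused pair of five-membered rings. The new ring holds C2, C6, N4, C7 and C5, and it shares C2-C5 with the old one. On the right of the scheme N4 is doubly bonded to C6 and bears no formal charge, C7 is a plain methylene group between N4 and C5, and C6 keeps its one hydrogen.

Reading the path needs an energy scale and a measure of bond change. What follows is electronic energy at B3LYP-D3(BJ)/def2-SVP in the gas phase, with each barrier counted from the complex of the two partners, wherever nothing else is named. Charges are IAO charges and bond orders are Wiberg bond orders in the IAO basis. The pairs to look at are C6 with C2 and C7 with C5, the atoms that the two new bonds join. 3% of the way along the stretch of the path in which the bonds change, the electronic energy at B3LYP-D3(BJ)/def2-SVP in the gas phase lies 0.9 kcal/mol above the complex of the two partners; C6-C2 measures 2.66 Å (bond order 0.10), C7-C5 measures 2.81 Å (0.08).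

Where along this stretch does the transition state lie? 25% of the stretch of the path in which the bonds change lies before the transition state. How high does it stand? The climb comes out as a barrier of 2.2 kcal/mol at B3LYP-D3(BJ)/def2-SVP in the gas phase, in electronic energy, above the complex of the two partners. Beside it stands a barrier of 3.0 kcal/mol at ωB97M-V/def2-TZVP//B3LYP-D3(BJ)/def2-SVP in the gas phase, in electronic energy, above the complex of the two partners. How far have the two forming bonds changed at that point? At the transition state the two forming bonds stand, on average, at 18% of their change in bond order; under 40% counts as early and over 60% as late, so it is early; the per cent of the stretch measures something else, the place on the way. The path has a single stage.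

C6-C2 and C7-C5 are the bonds to read once more. 49% of the way along the stretch of the path in which the bonds change, the electronic energy at B3LYP-D3(BJ)/def2-SVP in the gas phase lies 3.9 kcal/mol below the complex of the two partners; C6-C2 measures 2.13 Å (bond order 0.49), C7-C5 measures 2.32 Å (0.45). From the point at 49% of that stretch the energy has 63.3 kcal/mol yet to fall to the minimum at the product end of the path. The path as a whole has a reaction energy of -67.2 kcal/mol at B3LYP-D3(BJ)/def2-SVP in the gas phase, in electronic energy, between the minima at the two ends of the path. For steps of this kind the more reliable ωB97M-V/def2-TZVP puts the reaction energy about 8 kcal/mol lower than B3LYP-D3(BJ)/def2-SVP does, which would make it about -75 kcal/mol for this step.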